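A: Bonds first, in `FC(F)(F)[C:9]1=[C:7](c2ccccn2)[CH2:1][C:2](=[O:6])[CH2:3]1>>[O+:6]#[C-:2].FC(F)(F)[C:9]([C:7](c1ccccn1)=[CH2:1])=[CH2:3]`: C1-C2 and C3-C2 must break, and none forms between atoms that were apart.

B: What becomes of the ring?

A: It has five members: C1, C2, C3, C9 and C7. C2 leaves with O6. C7-C9 drops to a single bond, while C1-C7 and C9-C3 each rise to a double bond and C2-O6 rises to a triple bond. The trifluoromethyl group stays on C9, the pyridyl ring on C7.

A: The step drawn here, read from left to right, is a cheletropic loss of carbon monoxide from a cyclic ketone to a diene.

B: Where do the structures come from?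

A: The saddle point and the minima on both sides were optimised at B3LYP-D3(BJ)/def2-SVP, in the gas phase. Every other level here is a single point on those geometries.

B: Then two questions are open. How high is the barrier, and how far does the number differ from level to level?

A: Unless something else is named, an energy here is an electronic energy at B3LYP-D3(BJ)/def2-SVP in the gas phase, and a barrier is counted from the reactant at its lowest located minimum. For the loss of carbon monoxide from `O=C1CC(c2ccccn2)=C(C(F)(F)F)C1`, the calculation has a barrier of 55.5 kcal/mol in electronic energy above the reactant at its lowest located minimum at B3LYP-D3(BJ)/def2-SVP in the gas phase.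

B: Now a different functional and basis set, M06-2X/6-31G(d)?

A: Here the step needs a barrier of 56.3 kcal/mol in electronic energy above the reactant at its lowest located minimum at M06-2X/6-31G(d)//B3LYP-D3(BJ)/def2-SVP in the gas phase.

B: And M06-2X/def2-TZVP, with its different basis set?

A: That single point gives a barrier of 54.6 kcal/mol in electronic energy above the reactant at its lowest located minimum at M06-2X/def2-TZVP//B3LYP-D3(BJ)/def2-SVP in the gas phase.

B: What about PBE0-D3(BJ)/def2-TZVP?

A: For the same saddle point, it gives a barrier of 59.3 kcal/mol in electronic energy above the reactant at its lowest located minimum at PBE0-D3(BJ)/def2-TZVP//B3LYP-D3(BJ)/def2-SVP in the gas phase.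

B: What of the two ends, with carbon monoxide and `C=C(C(=C)C(F)(F)F)c1ccccn1` on the right?

A: The geometry's own level has a reaction energy of 33.2 kcal/mol in electronic energy between the separate, relaxed molecules of the two sides at B3LYP-D3(BJ)/def2-SVP in the gas phase. The first single point gives a reaction energy of 31.3 kcal/mol in electronic energy between the separate, relaxed molecules of the two sides at M06-2X/6-31G(d)//B3LYP-D3(BJ)/def2-SVP in the gas phase. The second comes out at a reaction energy of 25.6 kcal/mol in electronic energy between the separate, relaxed molecules of the two sides at M06-2X/def2-TZVP//B3LYP-D3(BJ)/def2-SVP in the gas phase. The third stands at a reaction energy of 37.8 kcal/mol in electronic energy between the separate, relaxed molecules of the two sides at PBE0-D3(BJ)/def2-TZVP//B3LYP-D3(BJ)/def2-SVP in the gas phase.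

B: Back to the barrier. What is the shift against the geometry's own level, taking the levels in that order?

A: For the first, in electronic energy in the gas phase, the change from B3LYP-D3(BJ)/def2-SVP to M06-2X/6-31G(d)//B3LYP-D3(BJ)/def2-SVP moves the barrier, counted from the reactant at its lowest located minimum, by 0.8 kcal/mol, which counts as about the same.

B: The second?

A: Here, in electronic energy in the gas phase, the change from B3LYP-D3(BJ)/def2-SVP to M06-2X/def2-TZVP//B3LYP-D3(BJ)/def2-SVP moves the barrier, counted from the reactant at its lowest located minimum, by 0.8 kcal/mol, which counts as about the same.

B: And the third?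

A: Lastly, in electronic energy in the gas phase, the change from B3LYP-D3(BJ)/def2-SVP to PBE0-D3(BJ)/def2-TZVP//B3LYP-D3(BJ)/def2-SVP raises the barrier, counted from the reactant at its lowest located minimum, by 3.8 kcal/mol.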